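`COC(=O)C[C:8]#[N+:5][S-:4].C[C:3]#[C:6]C(F)(F)F`

What has to be made, and what has to give way, when these two molecules combine?

The new bonds to make are C8-C6 and S4-C3, both read from the reaction as drawn: `COC(=O)C[C:8]#[N+:5][S-:4].C[C:3]#[C:6]C(F)(F)F>>COC(=O)C[c:8]1[n:5][s:4][c:3](C)[c:6]1C(F)(F)F`.

The step drawn here, read from left to right, is a 1,3-dipolar cycloaddition of a nitrile sulfide to an alkyne.

Take the left side molecule by molecule. The nitrile sulfide has C8 triple-bonded to N5 and N5 joined to S4, with a formal positive charge on N5 and a formal negative charge on S4. C8 carries a methylene group, and that methylene is bonded to the carbonyl carbon of a methyl ester. The alkyne has its triple bond between C3 and C6. C3 carries a methyl group, and C6 carries a trifluoromethyl group.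

The right side is one molecule, and every atom of both partners is in it. Its five-membered ring holds C8, N5, S4, C3 and C6, with sulfur and nitrogen as neighbours. The new bond C8-C6 links the carbon of the nitrile sulfide to the alkyne carbon with the trifluoromethyl group, and the new bond S4-C3 links the sulfur to the alkyne carbon with the methyl group. Neither triple bond is left on the product side: C8-N5 and C6-C3 are ring bonds there. No bond is drawn as broken outright. The product carries no formal charge.

The two levels differ in how the energy is computed, not in the structures: the geometries are those of B3LYP-D3(BJ)/def2-SVP; reaction energies are differences between the separate, relaxed molecules of the two sides; the comparison is of electronic energies in the gas phase. This step's reaction energy is -85.0 kcal/mol at M06-2X/def2-TZVP and -91.7 kcal/mol at ωB97M-V/def2-TZVP; that is a shift of -6.7 kcal/mol. For this class (396 counted steps), the median shift is -6.8 kcal/mol, with eight of ten between -7.8 kcal/mol and -5.9 kcal/mol; this step, one of those counted, lies inside that span. On a further step of the class, the estimate of the reaction energy at ωB97M-V/def2-TZVP is the value at M06-2X/def2-TZVP less 6.8 kcal/mol; 1.0 kcal/mol is the margin (how far that span reaches from its median); that margin is on the change of level alone. Applied to this step, the rule turns -85.0 kcal/mol into -91.8 kcal/mol (less 6.8 kcal/mol), where ωB97M-V/def2-TZVP gives -91.7 kcal/mol, 0.1 kcal/mol away, inside the margin.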